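The groups next to the metal frame this step: `[Rh+2:4]<-1<-2<-3<-4(<-[n:7]5c(c6cccnc6nc5-c5[cH:5]c(ccc5)OC)[NH:2]c5ccc(cc5)F)(<-[c]5([c]1([c]2([c]4([c-]35C)C)C)C)C)[O:1]C(C)=[O:3]>>[Rh+2:4]<-1<-2<-3<-45(<-[O:1]=C([OH:3])C)(<-[c-]6([c]1([c]4([c]2(C)[c]36C)C)C)C)<-[n:7]1c(c2cccnc2nc1-c1[c:5]5c(ccc1)OC)[NH:2]c1ccc(F)cc1`

In the starting complex Rh4 holds pentamethylcyclopentadienyl and acetate. N7 also sits on Rh4; it belongs to a fused pyridine and pyrimidine system, between a carbon bearing the amino group with H2 and its fluorophenyl ring and a carbon bearing a methoxyphenyl ring. C5 lies on that methoxyphenyl ring, between the carbon attached to the fused system and the carbon bearing the methoxy group. At the start C5 touches Rh4, though the drawing shows no bond. As drawn, Rh4-C5 and H5-O3 form, and C5-H5 breaks. What happens here is a metalation of an aromatic carbon by rhodium, with the proton passed to a bound carboxylate. The system is a singly charged cation, treated without a counterion. The source of the energies and geometries is OrbMol v2, a neural network potential.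

A blind forecast came first; it saw the drawing, the kind of step and a note on the starting form, and no number. The forecaster took the metal for electron-rich though cationic (probably a mistake, as such a rhodium cation is usually electrophilic), and reasoned that N7 had already steered the aryl group into a weakly held arene complex, with much of the approach paid for and O3 needing only a short swing to reach H5. That pointed to a moderate barrier, pushed up a little by the crowded site at C5 pressing on the methyl-laden ring and by the partial loss of the contact between H2 and the acetate as it turned. The cationic charge and the donating methoxy group were thought to help by making C5 more nucleophilic, a mistake in the case of the charge, which instead makes the metal more electrophilic. A strong metal-aryl bond was weighed against an anionic acetate turning into a weak neutral acid ligand, which suggested an end slightly uphill of the start, with a retained hydrogen bond limiting the penalty. The saddle point was pictured as concerted and fairly late, with Rh4-C5 almost formed and the proton roughly shared between C5 and O3.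

The calculation gives the following geometry. Rh4-C5 goes from 2.44 Å at the start to 2.17 Å at the saddle and to 2.04 Å at the end. The guess for Rh4-C5 in the transition state, 2.23 Å, ended up 0.06 Å too long. C5-H5 is 1.10 Å at the start and 1.33 Å at the saddle. The guess for C5-H5 at the saddle, 1.36 Å, turned out 0.03 Å too long. H5-O3 is 1.31 Å at the saddle and 0.99 Å at the end. At the transition state the angle C5-H5-O3 comes to 171°. At the transition state the angle N7-Rh4-C5 is 76°, at the end 78°. Rh4-N7 is 2.12 Å at the start, 2.11 Å in the transition state and 2.10 Å at the end. Rh4-O1 measures 2.13 Å in the transition structure, against 2.08 Å at the start and 2.18 Å at the end. At the start H2···O1 is 2.1 Å, at the saddle point 2.1 Å, at the end 2.3 Å.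

OrbMol v2 imitates ωB97M-V/def2-TZVPD; a small network trained at this level on like steps corrected its electronic energies. The start is the form with one carboxylate arm free, and the cost of reaching it from the chelate is not counted. Numbers mean gas-phase electronic energy, counted from the starting minimum. An activation barrier of 7.4 kcal/mol separates the start from the saddle point. The path began from a single initial conformer. Counted from the start, the final form is 5.1 kcal/mol lower. The profile also holds a return barrier of 12.5 kcal/mol. The forecast of 12.0 kcal/mol for the barrier ended up 4.6 kcal/mol too high. The guess for the end minus the start, 2.0 kcal/mol, ended up 7.1 kcal/mol too high. Electronic energies contain no zero-point energy, while a hydrogen moves in this step.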